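Look at the starting molecule, `C/[C:9](=[N:4]\O)[CH:6](N)[OH:3]`, and trace the atoms with me. C9 carries a methyl group and is drawn with a double bond to N4, the nitrogen of an oxime. Next to C9 sits C6, which holds an amino group and the hydroxyl oxygen O3. Now look at the product, `C[C:9]1([OH:3])[N:4](O)[CH:6]1N`. What is new? C9, N4 and C6 stand in a ring of three atoms, and O3 has moved from C6 to C9.

Read the bonds off the two drawings. C6-N4 forms, and that closes the ring. C9-O3 forms, while C6-O3 breaks, so the hydroxyl group shifts to the neighbouring carbon. C9-N4 drops to a single bond. Which atoms take part at the saddle point? C6, O3, C9 and N4, a ring of four reacting atoms.

How high is the climb for such a change? Before you compute anything for this molecule, you can ask what related reactions cost. What counts as related?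

The class is defined by the bonds that form, break and change their bond order (C6-N4 and C9-O3 form, C6-O3 breaks, and C9-N4 changes its bond order), by one reactant molecule and by the RGD1 data set, computed anew at B3LYP-D3(BJ)/def2-SVP; nothing else is shared by rule. The numbers of the class are counted over 47 of the reactions of this class from the RGD1 data set that we have computed anew, each with a path of our own that joins its two ends.

An energy needs its convention, and you get it once: what follows is electronic energy at ωB97M-V/def2-TZVP on geometries from B3LYP-D3(BJ)/def2-SVP in the gas phase wherever nothing else is named, with each barrier counted from the minimum at the reactant end of the path. The anchor comes out of that count as a median barrier of the class of 63.2 kcal/mol in electronic energy above the minimum at the reactant end of the path. Toward the upper end of the spread you find a 90th-percentile barrier of the class of 82.3 kcal/mol. The same count also yields a median reaction energy of the class of 21.1 kcal/mol in electronic energy.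

What does the card say for our molecule? Here the class card's estimate of 64.5 kcal/mol for the barrier in electronic energy above the minimum at the reactant end of the path at ωB97M-V/def2-TZVP//B3LYP-D3(BJ)/def2-SVP in the gas phase, made without this reaction, came out 2.7 kcal/mol too high. How good is this way of estimating across the counted reactions? The test gives a mean absolute error of 12.3 kcal/mol for the card's own estimate of the barrier in electronic energy (the median of the other members), each member left out in turn.

Now turn to the oxime itself. Its own path has a barrier of 61.8 kcal/mol in electronic energy above the minimum at the reactant end of the path at ωB97M-V/def2-TZVP//B3LYP-D3(BJ)/def2-SVP in the gas phase. From one end of the path to the other, the calculation finds a reaction energy of 18.5 kcal/mol in electronic energy between the minima at the two ends of the path at ωB97M-V/def2-TZVP//B3LYP-D3(BJ)/def2-SVP in the gas phase.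

The lengths remain. Where do the three bonds stand when the energy is at its top? Begin with the count: it has a median C9-O3 length of 1.72 Å at the transition states of the class. For the breaking bond the spread runs from a 10th-percentile C6-O3 length of 1.67 Å to a 90th-percentile C6-O3 length of 2.28 Å.

Take the ring-closing bond next. For it, the class card's estimate of 2.18 Å for C6-N4 at the transition state, made without this reaction, came out 0.07 Å too short. For the arriving oxygen, the class card's estimate of 1.72 Å for C9-O3 at the transition state, made without this reaction, came out 0.06 Å too long. For the departing oxygen, the class card's estimate of 2.17 Å for C6-O3 at the transition state, made without this reaction, came out 0.07 Å too short. The optimised saddle point of this reaction has C6-N4 at 2.25 Å and C9-O3 at 1.66 Å and C6-O3 at 2.24 Å at the transition state.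

Is O3 nearer its old carbon or its new one? In that structure C9-O3 at the transition state, 1.66 Å, is shorter than C6-O3, 2.24 Å.

The next questions ask how far the bonds have changed. One definition comes with them: by bond order is meant the Wiberg bond order in the IAO basis, at B3LYP-D3(BJ)/def2-SVP. Which of the two bonds to oxygen has come further? By that measure C6-O3 is further along than C9-O3 at the transition state. And how does the ring closure compare with the arrival of oxygen? Here at the transition state, C9-O3 is further along than C6-N4. Where on the path does the top lie? Along the path the saddle point is central.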